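Let us begin at the reactant end of the path, with every bond still as drawn. You have `CC(C)(C)[C:6]1=[CH:7][CH2:2][O:3][S@@:1](=O)[CH2:8]1`, a six-membered ring. Walk round it with me: S1 is bonded to O3, O3 to C2, C2 to C7, C7 is doubly bonded to C6, C6 is bonded to C8, and C8 closes the ring back to S1. The sulfur carries one further oxygen outside the ring, and C6 carries the tert-butyl group.

What comes out at the other end? Two molecules: `CC(C)(C)[C:6]([CH:7]=[CH2:2])=[CH2:8]` and `O=[S:1]=[O:3]`. Compare the drawings and you can read off the bookkeeping yourself. C8-S1 breaks. C2-O3 breaks. C8-C6 rises to a double bond, and C7-C2 rises to a double bond. The bond C6-C7 drops to a single bond. O3-S1 rises to a double bond, and O3 leaves with the sulfur. The reacting atoms form a ring of six atoms at the transition state, and its shape is exo.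

Now the open questions. Where on the path does the transition state lie? Do the bonds change in one go or in separate stages? How high is the climb?

Two conventions, and then we walk. For the energies: unless something else is named, an energy here is an electronic energy at B3LYP-D3(BJ)/def2-SVP in the gas phase, and a barrier is counted from the minimum at the reactant end of the path. For the bonds: by bond order is meant the Wiberg bond order in the IAO basis, by charge the IAO charge.

Look at the two ring bonds that have to go, the one from carbon to sulfur and the one from carbon to oxygen. Where do they stand near the start of the stretch? In the calculation, at 2% of the stretch of the path in which the bonds change the electronic energy at B3LYP-D3(BJ)/def2-SVP in the gas phase is 3.5 kcal/mol above the minimum at the reactant end of the path, with C8-S1 at 2.01 Å (bond order 0.74), C2-O3 at 1.48 Å (0.89).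

Keep your eye on the same two bonds, and on the energy, as we move on to the top of the profile. Where is that top? The computed path has it that the transition state lies at 42% of the stretch of the path in which the bonds change. What does the molecule look like there? The optimised saddle point tells you: at 42% of the stretch of the path in which the bonds change the electronic energy at B3LYP-D3(BJ)/def2-SVP in the gas phase is 19.2 kcal/mol above the minimum at the reactant end of the path, with C8-S1 at 2.28 Å (bond order 0.42), C2-O3 at 2.02 Å (0.36).

You will want a marker for each of the two bonds along the way. For the carbon-sulfur bond, C8-S1 reaches half of its change at 40% of the stretch of the path in which the bonds change. For the carbon-oxygen bond, C2-O3 reaches half of its change at 35% of that stretch.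

Is there any pause between stages? On that question, along the path the bonds change in one stage. And how is the position of the saddle point classed? Here judged by how far the bond changes have come, the transition state is central.

That leaves the height of the climb. The path itself shows a 19.2 kcal/mol barrier in electronic energy above the minimum at the reactant end of the path at B3LYP-D3(BJ)/def2-SVP in the gas phase. Taking the same geometries to the second level, the calculation gives a 24.4 kcal/mol barrier in electronic energy above the minimum at the reactant end of the path at ωB97M-V/def2-TZVP//B3LYP-D3(BJ)/def2-SVP in the gas phase.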